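`FC(F)[C:6]#[N+:2][S-:4].C[C:1](C)=[CH:8]c1ccco1`

Two bonds have to be made, C6-C1 and S4-C8, and none is broken outright, in this reaction: `FC(F)[C:6]#[N+:2][S-:4].C[C:1](C)=[CH:8]c1ccco1>>C[C:1]1(C)[C:6](C(F)F)=[N:2][S:4][C@H:8]1c1ccco1`. The step drawn here, read from left to right, is a 1,3-dipolar cycloaddition of a nitrile sulfide to an alkene.

Now the atoms, one by one. In the left partner, C6 carries the difluoromethyl group and is triply bonded to N2, and N2 is joined to S4. N2 carries the formal plus charge. S4 carries the formal minus charge. In the right partner, C1 carries two methyl groups, and C8 carries the furan ring and one hydrogen. C1 and C8 share a double bond.

I do the bookkeeping next. C6 bonds to C1. S4 bonds to C8. C6-N2 goes from triple to double as drawn. C1-C8 drops to a single bond. C6 ends up with three neighbours: the difluoromethyl carbon, C1 and N2. S4 ends up between N2 and C8. C1 keeps both methyl groups and now has four carbon neighbours. C8 keeps its hydrogen and its furan ring. The product has one new five-membered ring, with a sulfur, a nitrogen and three carbons in it.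

That is the map of the structures. Three questions are open, and I want numbers for them, so I fix the terms now. Bond orders are Wiberg bond orders in the IAO basis. The level is B3LYP-D3(BJ)/def2-SVP in the gas phase and the energies are given in electronic energy, unless something else is named; a barrier is counted from the complex of the two partners.

Where does the transition state lie? The transition state comes at 21% of the stretch of the path in which the bonds change. Judged by how far the bond changes have come, the transition state is early.

How high does that point stand? My figure from the calculation is a barrier of 11.4 kcal/mol in electronic energy above the complex of the two partners at B3LYP-D3(BJ)/def2-SVP in the gas phase. Right beside it stands a barrier of 16.6 kcal/mol in electronic energy above the complex of the two partners at ωB97M-V/def2-TZVP//B3LYP-D3(BJ)/def2-SVP in the gas phase.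

Do C6-C1 and S4-C8 change together, or one after the other? Along the path S4-C8 lags behind C6-C1. C6-C1 reaches half of its change at 29% of the stretch of the path in which the bonds change, and S4-C8 reaches half of its change at 54% of that stretch. The path has a single stage.

I pin down C6-C1 and S4-C8 at one point of the path. 49% into the stretch of the path in which the bonds change, the electronic energy at B3LYP-D3(BJ)/def2-SVP in the gas phase stands at 1.9 kcal/mol below the complex of the two partners; C6-C1 is 1.64 Å long (bond order 0.85), S4-C8 is 2.86 Å long (0.42).

I stay with S4-C8 and move on. 98% into that stretch the energy stands at -27.0 kcal/mol; C6-C1 is 1.54 Å long (bond order 0.95), S4-C8 is 2.11 Å long (0.82).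

The point at 98% of that stretch is not the path's end: its energy stands 11.0 kcal/mol above the minimum at the product end of the path. The step has a reaction energy of -38.0 kcal/mol in electronic energy between the minima at the two ends of the path at B3LYP-D3(BJ)/def2-SVP in the gas phase. For steps much like this one the more reliable ωB97M-V/def2-TZVP puts the reaction energy about 12 kcal/mol lower than B3LYP-D3(BJ)/def2-SVP does, which would make it about -50 kcal/mol for this step.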